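`O=[C:8]1[C@@H:7]2C[C@@H](Oc3ccccc3)[C@@H:1]([CH:2]=[CH:3]2)[O:4]1`

Which bonds change when this bicyclic lactone loses carbon dioxide, and what does its barrier tell me about a further reaction of the same kind?

Start with what sits at the reacting atoms. C1 bears the lactone oxygen O4 and one hydrogen, and it is bonded to the carbon that carries the phenoxy group. C7 bears the carbonyl carbon C8 and one hydrogen, and a methylene group links it to that same phenoxy-bearing carbon. The reaction as drawn is `O=[C:8]1[C@@H:7]2C[C@@H](Oc3ccccc3)[C@@H:1]([CH:2]=[CH:3]2)[O:4]1>>O=[C:8]=[O:4].c1ccc(O[C@@H]2C[CH:7]=[CH:3][CH:2]=[CH:1]2)cc1`. The step drawn here, read from left to right, is a retro-Diels-Alder loss of carbon dioxide from the bicyclic adduct of a 2-pyrone and an alkene.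

In the reactant, three bridges join the bridgehead carbons C1 and C7. One bridge is the alkene, C2 and C3. The second is the lactone unit, O4 and C8, with C8 also carrying the carbonyl oxygen. The third is the methylene group and the phenoxy-bearing carbon. Each bridge has two atoms, so each of the three rings in the skeleton has six members.

Two single bonds hold the lactone unit to the bridgeheads: C7-C8 breaks and C1-O4 breaks. O4-C8 rises to a double bond, and C8 now bears two double-bonded oxygens as carbon dioxide. The other product keeps a six-membered ring of carbon atoms. In that ring, C7-C3 rises to a double bond, C2-C1 rises to a double bond, and C3-C2 drops to a single bond. C1 and C7 each now bear one hydrogen and no longer count as stereocentres. The phenoxy-bearing carbon remains a stereocentre, and its bonds stay as drawn.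

B3LYP-D3(BJ)/def2-SVP, gas phase, for energies, geometries and harmonic frequencies alike; in this class one molecule passes through the saddle point, and both barriers count from the reactant at its lowest located minimum. The energy that vibrations keep at absolute zero, the zero-point energy, differs between starting point and saddle point: that difference is added. The barrier goes from 32.5 kcal/mol in electronic energy to 30.0 kcal/mol with zero-point energy: by -2.5 kcal/mol. Four in five of 59 counted reactions of the class show a correction from -2.8 kcal/mol to -2.5 kcal/mol, median -2.7 kcal/mol. For a further reaction of the class: its electronic barrier less 2.7 kcal/mol, margin 0.2 kcal/mol: enough in at least four of five counted reactions. Here: 32.5 kcal/mol less 2.7 kcal/mol leaves 29.8 kcal/mol, against 30.0 kcal/mol computed: 0.2 kcal/mol apart, inside the margin. With the geometries unchanged, a better level, ωB97M-V/def2-TZVP, gives this step an electronic barrier of 39.8 kcal/mol.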